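Which groups sit on the reacting atoms of `C[C:2](=[O:4])[C:10](c1ccccn1)=[C:1]=[O:3].C[C:5]#[CH:8]>>C[c:2]1[o:4][c:5](C)[cH:8][c:1](=[O:3])[c:10]1-c1ccccn1`? C10 carries three things: a pyridine ring, joined through the ring carbon next to the nitrogen; the acetyl carbon C2; and the ketene carbon C1. C2 bears a methyl group and is doubly bonded to O4. C1 is doubly bonded to both C10 and O3, and these three atoms make up a ketene unit. In the alkyne, C5 bears a methyl group, C8 bears one hydrogen, and a triple bond joins the two.

What ring do the two molecules build? Counting around the product gives O4, C5, C8, C1, C10, C2 and back to O4: six atoms, one of them oxygen. The product is a pyranone, with O3 as the carbonyl oxygen on C1, across the ring from O4. The two methyl groups stand on C2 and C5, on either side of O4, and the pyridine ring stands on C10, between C1 and C2.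

Which bonds must be made? Two: O4-C5 forms and C1-C8 forms. In the product, C5, the carbon with the methyl group, is bonded to O4, and C8, the carbon with the hydrogen, is bonded to C1. Both molecules enter the product whole, and no atom is lost.

What becomes of the bonds already there? O4-C2 drops to a single bond, and C10-C1 drops to a single bond. C2-C10 rises to a double bond. C5-C8 is a triple bond in the alkyne and a ring bond in the product.

What does the calculation find for the saddle point between these structures?

Energies are electronic, at B3LYP-D3(BJ)/def2-SVP; the barrier is counted from the complex of the two partners; each number in a solvent rests on single points at the gas-phase geometries and is set against the gas phase; 0.5 kcal/mol or less counts as about the same. The calculation gives this step a barrier of 19.7 kcal/mol in the gas phase.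

With the conductor-like model, acetonitrile leaves the barrier unchanged to the tenth of a kcal/mol; toluene leaves it unchanged to the tenth of a kcal/mol: both count as about the same as in the gas phase. With SMD, acetonitrile lowers the barrier by 0.3 kcal/mol; toluene lowers it by 0.5 kcal/mol: both count as about the same as in the gas phase. Which of the two continuum models is used, the conductor-like one or SMD, moves the barrier by no more than 0.5 kcal/mol for either solvent.

By charge is meant the IAO charge. The labelled atoms are C1, C2, C5, C8, C10, O3 and O4, which are the atoms of the product's ring and the carbonyl oxygen on C1; at them O4-C5 and C1-C8 form, O4-C2 and C10-C1 drop to single bonds, C2-C10 rises to a double bond, C5-C8 goes from a triple bond to a ring bond, and C1-O3 stays drawn as a double bond. At the transition state the labelled atoms bear 0.12 e more charge, signs aside, than at the reactant end of the path. Of every 100 steps computed alike whose labelled atoms bear over 0.10 e more charge, signs aside, at the transition state, acetonitrile in the conductor-like model lowers the barrier in 62, leaves it about the same in 21 and raises it in 17: this step is one of the 21 with about the same barrier; in SMD acetonitrile leaves this step's barrier about the same.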